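`C[Si](C)(C)[C:3]1=[CH:1][CH2:9][O:2][S@@:4](=O)[CH2:7]1`

Six atoms carry every change of this step: C3, C1, C9, O2, S4 and C7, which at the saddle point form a ring of six reacting atoms, of endo shape. In the reactant `C[Si](C)(C)[C:3]1=[CH:1][CH2:9][O:2][S@@:4](=O)[CH2:7]1` the trimethylsilyl group stands on C3, the ring oxygen O2 links C9 to S4, and C7 links S4 back to C3. Two bonds break, C7-S4 and C9-O2. C7-C3 rises to a double bond and C1-C9 rises to a double bond, while C3-C1 drops to a single bond. O2-S4 rises to a double bond as well. What leaves is `O=S=O`; what remains is the open-chain diene `[CH2:9]=[CH:1][C:3](=[CH2:7])[Si](C)(C)C`, with the silyl group still on C3.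

The saddle point and the minima on both sides were optimised at B3LYP-D3(BJ)/def2-SVP, and each further level is a single point on those structures. How high is the barrier, and by how much does the number differ from one level to another? On the convention of the energies: barriers are counted from the reactant at its lowest located minimum; unless something else is named they are given in electronic energy, in the gas phase, at B3LYP-D3(BJ)/def2-SVP.

The shifts are taken level by level. To begin with the level that shares the basis set of the geometry, going from B3LYP-D3(BJ)/def2-SVP to B3LYP/def2-SVP//B3LYP-D3(BJ)/def2-SVP, in electronic energy in the gas phase, raises the barrier, counted from the reactant at its lowest located minimum, by 2.0 kcal/mol. For the next level on the same basis set, going from B3LYP-D3(BJ)/def2-SVP to ωB97X-D/def2-SVP//B3LYP-D3(BJ)/def2-SVP, in electronic energy in the gas phase, raises the barrier, counted from the reactant at its lowest located minimum, by 8.6 kcal/mol. Then come the two levels with the triple-zeta basis set. For one of them, going from B3LYP-D3(BJ)/def2-SVP to M06-2X/def2-TZVP//B3LYP-D3(BJ)/def2-SVP, in electronic energy in the gas phase, raises the barrier, counted from the reactant at its lowest located minimum, by 6.3 kcal/mol. For the other, going from B3LYP-D3(BJ)/def2-SVP to ωB97M-V/def2-TZVP//B3LYP-D3(BJ)/def2-SVP, in electronic energy in the gas phase, raises the barrier, counted from the reactant at its lowest located minimum, by 5.7 kcal/mol.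

The barriers themselves are taken in the same order. The starting value is a 19.5 kcal/mol barrier in electronic energy above the reactant at its lowest located minimum at B3LYP-D3(BJ)/def2-SVP in the gas phase. The single points then yield a 21.6 kcal/mol barrier in electronic energy above the reactant at its lowest located minimum at B3LYP/def2-SVP//B3LYP-D3(BJ)/def2-SVP in the gas phase. Next stands a 28.1 kcal/mol barrier in electronic energy above the reactant at its lowest located minimum at ωB97X-D/def2-SVP//B3LYP-D3(BJ)/def2-SVP in the gas phase. The third single point gives a 25.8 kcal/mol barrier in electronic energy above the reactant at its lowest located minimum at M06-2X/def2-TZVP//B3LYP-D3(BJ)/def2-SVP in the gas phase. The list of barriers closes with a 25.2 kcal/mol barrier in electronic energy above the reactant at its lowest located minimum at ωB97M-V/def2-TZVP//B3LYP-D3(BJ)/def2-SVP in the gas phase.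

What does the release of the small molecule cost between the separate species? The optimised structures give a reaction energy of 17.5 kcal/mol in electronic energy between the separate, relaxed molecules of the two sides at B3LYP-D3(BJ)/def2-SVP in the gas phase. The companion single point has a reaction energy of 11.5 kcal/mol in electronic energy between the separate, relaxed molecules of the two sides at B3LYP/def2-SVP//B3LYP-D3(BJ)/def2-SVP in the gas phase. After it comes a reaction energy of 19.4 kcal/mol in electronic energy between the separate, relaxed molecules of the two sides at ωB97X-D/def2-SVP//B3LYP-D3(BJ)/def2-SVP in the gas phase. The calculation then finds a reaction energy of 13.8 kcal/mol in electronic energy between the separate, relaxed molecules of the two sides at M06-2X/def2-TZVP//B3LYP-D3(BJ)/def2-SVP in the gas phase. The remaining value is a reaction energy of 11.5 kcal/mol in electronic energy between the separate, relaxed molecules of the two sides at ωB97M-V/def2-TZVP//B3LYP-D3(BJ)/def2-SVP in the gas phase.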